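`CC(=O)[C:8](C)=[N+:4]=[N-:6].CC/[CH:5]=[N:7]/C`

Start with the ring of five atoms in which the bonds change: C8, N4, N6, N7 and C5. Here is the step as drawn: `CC(=O)[C:8](C)=[N+:4]=[N-:6].CC/[CH:5]=[N:7]/C>>CC[C@H:5]1[C@:8](C)(C(C)=O)[N:4]=[N:6][N:7]1C`. As drawn, from left to right, this step is a 1,3-dipolar cycloaddition of a diazo compound to an imine. To keep the names straight, partner A is `CC(=O)[C:8](C)=[N+:4]=[N-:6]`, which bears N4, N6 and C8, and partner B is `CC/[CH:5]=[N:7]/C`, which bears C5 and N7.

Which bonds have to form? Two, C8-C5 and N6-N7, and they close the ring. C8-N4 drops to a single bond, and C5-N7 drops to a single bond. What sits on the reacting atoms? C8 carries a methyl group and an acetyl group, C5 carries an ethyl group and a hydrogen, and N7 carries a methyl group. So you have some questions to settle. How many stages does the path have, how far has each new bond come at the saddle point, and which partner gives electrons?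

Take the path itself. The path has a single stage. At the saddle point, with a single imaginary frequency of 441i cm-1, the optimised structure has lengths of 2.11 Å for C8-C5 and 2.04 Å for N6-N7 at the transition state. Now for how far each bond has come: charges are IAO charges and bond orders are Wiberg bond orders in the IAO basis, at B3LYP-D3(BJ)/def2-SVP. The new bonds show C8-C5 with a bond order of 0.45 at the transition state and N6-N7 with a bond order of 0.40. The other side of the ledger shows C8-N4 with a bond order of 1.12 and C5-N7 with a bond order of 1.45.

Where does that put the saddle point between reactant and product? On average the two forming bonds stand at 40% of their change in bond order. This is a central transition state.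

Which partner gives electrons, then? Partner A has given up 0.08 e of charge at the transition state, and partner B has taken up 0.08 e of charge at the transition state.

Now the energies, with one convention: unless the sentence names something else, read every energy as electronic energy at ωB97M-V/def2-TZVP on geometries from B3LYP-D3(BJ)/def2-SVP in the gas phase and every barrier as measured from the complex of the two partners. What does it cost to bend each partner into shape? The electronic distortion energy of partner B at B3LYP-D3(BJ)/def2-SVP in the gas phase, 15.3 kcal/mol, is smaller than that of partner A, 29.8 kcal/mol. How high is the climb? The calculation gives a barrier that comes to 29.9 kcal/mol above the complex of the two partners, in electronic energy at ωB97M-V/def2-TZVP//B3LYP-D3(BJ)/def2-SVP in the gas phase. And where does the step end? The path closes with a -16.1 kcal/mol reaction energy between the minima at the two ends of the path, in electronic energy at ωB97M-V/def2-TZVP//B3LYP-D3(BJ)/def2-SVP in the gas phase.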